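`CC(C)(C)[C@H:9]([CH:7]=[CH2:5])[N+:8](C)(C)[O-:3]`

Begin at N8. It carries a formal positive charge, two methyl groups, the oxygen O3 with its formal negative charge, and C9. C9 is a stereocentre and bears a tert-butyl group and a hydrogen. Next to it stands C7, doubly bonded to the terminal methylene carbon C5.

The step as drawn is `CC(C)(C)[C@H:9]([CH:7]=[CH2:5])[N+:8](C)(C)[O-:3]>>CC(C)(C)/[CH:9]=[CH:7]/[CH2:5][O:3][N:8](C)C`. Reading across the arrow, C5-O3 forms and C9-N8 breaks. C5-C7 drops to a single bond, and C7-C9 rises to a double bond. The product carries no formal charges.

As drawn, from left to right, this step is a [2,3]-Meisenheimer rearrangement of an allylic amine oxide.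

How high is the saddle point between these two structures, and how many numbers can be quoted for it?

What follows is electronic energy at ωB97M-V/def2-TZVP on geometries from B3LYP-D3(BJ)/def2-SVP in the gas phase, with each barrier counted from the reactant at its lowest located minimum, wherever nothing else is named. The calculation finds a barrier of 16.0 kcal/mol at ωB97M-V/def2-TZVP//B3LYP-D3(BJ)/def2-SVP in the gas phase, in electronic energy, above the reactant at its lowest located minimum.

What becomes of that number when the kind of energy changes? The next entry is a barrier of 14.7 kcal/mol at ωB97M-V/def2-TZVP//B3LYP-D3(BJ)/def2-SVP in the gas phase, in electronic energy with zero-point energy, above the reactant at its lowest located minimum.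

The enthalpy of activation is the heat taken up at constant pressure in going from the reactant to the saddle point. For this step it comes to a barrier of 14.7 kcal/mol at ωB97M-V/def2-TZVP//B3LYP-D3(BJ)/def2-SVP in the gas phase, in enthalpy, above the reactant at its lowest located minimum.

Free energy enters with a barrier of 14.4 kcal/mol at ωB97M-V/def2-TZVP//B3LYP-D3(BJ)/def2-SVP in the gas phase, in free energy (harmonic, 1 atm), above the reactant at its lowest located minimum. A separate treatment of the low modes gives a barrier of 14.5 kcal/mol at ωB97M-V/def2-TZVP//B3LYP-D3(BJ)/def2-SVP in the gas phase, in free energy (low modes after Grimme, 1 atm), above the reactant at its lowest located minimum. The other standard state has a barrier of 14.4 kcal/mol at ωB97M-V/def2-TZVP//B3LYP-D3(BJ)/def2-SVP in the gas phase, in free energy (harmonic, 1 M), above the reactant at its lowest located minimum. Its counterpart is a barrier of 14.5 kcal/mol at ωB97M-V/def2-TZVP//B3LYP-D3(BJ)/def2-SVP in the gas phase, in free energy (low modes after Grimme, 1 M), above the reactant at its lowest located minimum.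

What happens when the structures stay and only the method changes? Keeping the structures of the saddle point and of the minima on both sides as B3LYP-D3(BJ)/def2-SVP gave them, the barrier in electronic energy above the reactant at its lowest located minimum in the gas phase is 9.6 kcal/mol at B3LYP-D3(BJ)/def2-SVP, 12.1 kcal/mol at PBE0-D3(BJ)/def2-TZVP, 13.9 kcal/mol at ωB97X-D/def2-TZVP and 16.0 kcal/mol at ωB97M-V/def2-TZVP. Set against the level of the geometries, going from B3LYP-D3(BJ)/def2-SVP to PBE0-D3(BJ)/def2-TZVP//B3LYP-D3(BJ)/def2-SVP, in electronic energy in the gas phase, raises the barrier, counted from the reactant at its lowest located minimum, by 2.5 kcal/mol. In the same comparison, going from B3LYP-D3(BJ)/def2-SVP to ωB97X-D/def2-TZVP//B3LYP-D3(BJ)/def2-SVP, in electronic energy in the gas phase, raises the barrier, counted from the reactant at its lowest located minimum, by 4.3 kcal/mol.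

What does a continuum around the molecule do to the saddle point? With the first model, the barrier, counted from the reactant at its lowest located minimum, rises by 1.3 kcal/mol on the way from the gas phase into a conductor-like polarizable continuum model of acetonitrile, at B3LYP-D3(BJ)/def2-SVP, in electronic energy. With the second, the barrier, counted from the reactant at its lowest located minimum, moves by 0.7 kcal/mol on the way from the gas phase into the SMD (solvation model based on density) continuum model of acetonitrile, at B3LYP-D3(BJ)/def2-SVP, in electronic energy: the two values count as about the same. Turning to the other solvent, the barrier, counted from the reactant at its lowest located minimum, moves by 0.7 kcal/mol on the way from the gas phase into a conductor-like polarizable continuum model of toluene, at B3LYP-D3(BJ)/def2-SVP, in electronic energy: the two values count as about the same. Its second model completes the set: the barrier, counted from the reactant at its lowest located minimum, moves by 0.2 kcal/mol on the way from the gas phase into the SMD (solvation model based on density) continuum model of toluene, at B3LYP-D3(BJ)/def2-SVP, in electronic energy: the two values count as about the same.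

Where does the step lead?

The path closes with a reaction energy of -28.0 kcal/mol at B3LYP-D3(BJ)/def2-SVP in the gas phase, in electronic energy, between the minima at the two ends of the path.

The step ends with a reaction energy of -24.1 kcal/mol at ωB97M-V/def2-TZVP//B3LYP-D3(BJ)/def2-SVP in the gas phase, in electronic energy, between the minima at the two ends of the path.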